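The drawing I am working from is this: `C1c2cc(OC)ccc2[C@](C(=O)NCC=C)(CC1)N(C(c1cnccc1)=O)C[CH:3]=[CH2:5].c1c(ccc(c1)F)[C:9]#[N+:6][O-:8]>>c1cc(F)ccc1[C:9]1=[N:6][O:8][C@@H:3]([CH2:5]1)CN([C@]1(C(NCC=C)=O)c2c(cc(OC)cc2)CCC1)C(=O)c1cnccc1`. On the alkene, C5 is a terminal methylene carrying two hydrogens. C3 carries one hydrogen and a methylene group, and that methylene is bonded to a tertiary amide nitrogen. The same nitrogen bears a pyridine carbonyl group and the quaternary ring carbon of the methoxy-substituted tetralin core. That quaternary carbon also carries a secondary amide with a second allyl group, whose alkene has no labels and is drawn unchanged in the product. On the other partner, C9 is bonded directly to the fluorophenyl ring and triply bonded to N6. N6 carries O8, with a formal plus charge on N6 and a formal minus charge on O8.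

In kind, the step is a cycloaddition of a nitrile oxide to a terminal alkene.

Two bonds form: C5-C9 and C3-O8. The C3-C5 double bond falls to a single bond, and the triple bond C9-N6 is a double bond in the product. The product carries a new five-membered ring with oxygen and nitrogen side by side. The origin of energies and coordinates is OrbMol v2, a neural network potential. The potential was built to copy ωB97M-V with def2-TZVPD. A small network taught on similar steps at the potential's target DFT level corrected both geometries and energies.

How far apart are the reacting atoms at the transition state? The transition state shows 2.15 Å for C5-C9 and 2.30 Å for C3-O8. The finished ring has a C5-C9 length of 1.51 Å in the path's last minimum, with C3-O8 of length 1.45 Å at the end of the path.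

Distances are one measure, and bond orders are another. On those and on charges, GFN2-xTB yielded the Wiberg bond orders and the charges. How much bonding do the two new contacts carry? The calculation returns C5-C9 with a bond order of 0.27 in the transition state, next to C3-O8 with a bond order of 0.18. What of the bonds present in the reactants? The same structure has C3-C5 with a bond order of 1.69 at the saddle point, C9-N6 with a bond order of 2.05 and N6-O8 with a bond order of 1.39.

Which partner gives electrons? The substrate has given up electron density at the saddle point, and the fluorophenyl nitrile oxide has taken up electron density at the saddle point.

What is the barrier? Here, the scale is gas-phase electronic energy, from the separate molecules. The calculation puts the step at a barrier of 11.2 kcal/mol. The path was traced from a single starting conformer.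

And where does the step finish? The drawn step comes with a -51.4 kcal/mol reaction energy, between the isolated, relaxed molecules of both sides.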